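`c1ccc([C@@H:8]2C[CH:2]=[CH:4][CH:9]=[CH:1]2)cc1`

Two bonds to one hydrogen have to change: H8-C8 breaks and H8-C2 forms. That is what the drawn reaction `c1ccc([C@@H:8]2C[CH:2]=[CH:4][CH:9]=[CH:1]2)cc1>>c1ccc([C:8]2=[CH:1][CH:9]=[CH:4][CH2:2]C2)cc1` demands. In the reactant `[CH:4]1=[CH:2]C[C@@H:8](c2ccccc2)[CH:1]=[CH:9]1`, C8 carries both H8 and the phenyl ring, and it stands at one end of the chain C8, C1, C9, C4, C2 inside the six-membered ring. H8 goes from one end of that chain to the other. The double bonds are redrawn along with it. C8-C1 rises to a double bond and C1-C9 drops to a single bond. C9-C4 rises to a double bond and C4-C2 drops to a single bond. The product is `[CH:9]1=[CH:4][CH2:2]C[C:8](c2ccccc2)=[CH:1]1`, in which C8 still bears the phenyl ring and C2 now holds the former H8.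

What has to be known before any height is quoted? From where it is counted, in which kind of energy, and on which geometries. Here barriers are counted from the reactant at its lowest located minimum; unless something else is named they are given in electronic energy, in the gas phase, at B3LYP-D3(BJ)/def2-SVP. The saddle point and both minima were optimised at that level, and every other level named below is a single point on those structures.

How far does the barrier of this one step depend on the level that evaluates it? Which way does each change of level push it, and by how much? Take the levels one at a time, starting with the nearest in name. Set against B3LYP-D3(BJ)/def2-SVP, B3LYP/def2-SVP//B3LYP-D3(BJ)/def2-SVP moves the barrier, counted from the reactant at its lowest located minimum, by 0.2 kcal/mol, which counts as about the same, both in electronic energy in the gas phase. Next comes the other hybrid with the triple-zeta basis: set against B3LYP-D3(BJ)/def2-SVP, PBE0-D3(BJ)/def2-TZVP//B3LYP-D3(BJ)/def2-SVP lowers the barrier, counted from the reactant at its lowest located minimum, by 1.9 kcal/mol, both in electronic energy in the gas phase. Then the two range-separated levels. Set against B3LYP-D3(BJ)/def2-SVP, ωB97M-V/def2-TZVP//B3LYP-D3(BJ)/def2-SVP raises the barrier, counted from the reactant at its lowest located minimum, by 2.1 kcal/mol, both in electronic energy in the gas phase. Finally, set against B3LYP-D3(BJ)/def2-SVP, ωB97X-D/def2-TZVP//B3LYP-D3(BJ)/def2-SVP raises the barrier, counted from the reactant at its lowest located minimum, by 2.6 kcal/mol, both in electronic energy in the gas phase.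

What, then, are the heights themselves for the transfer of H8? In the calculation, with the saddle point and the minima on both sides kept as optimised at B3LYP-D3(BJ)/def2-SVP, the barrier in electronic energy above the reactant at its lowest located minimum in the gas phase comes to 38.6 kcal/mol at B3LYP-D3(BJ)/def2-SVP, 38.4 kcal/mol at B3LYP/def2-SVP, 36.8 kcal/mol at PBE0-D3(BJ)/def2-TZVP, 40.8 kcal/mol at ωB97M-V/def2-TZVP and 41.2 kcal/mol at ωB97X-D/def2-TZVP.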